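`COC(OC)[C:4]1([N+:6](=[O:8])[O-:7])CCC[CH2:9]1`

Notes to self on one saddle point and the several numbers that go by the name of its barrier.

Start with the drawing. The skeleton is a five-membered carbon ring. C4 is a ring carbon with two substituents: the nitro group, attached through N6, and a side carbon bearing two methoxy groups. C9 is a ring neighbour of C4, a methylene carbon, and H9 is one of its two hydrogens. In the nitro group, N6 is drawn with the positive charge, O7 with the negative charge, and O8 with a double bond to N6.

The reaction as drawn: `COC(OC)[C:4]1([N+:6](=[O:8])[O-:7])CCC[CH2:9]1>>COC(OC)[C:4]1=[CH:9]CCC1.[N:6](=[O:8])[OH:7]`

The step drawn here, read from left to right, is a five-centre loss of nitrous acid from a nitroalkane.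

Reading across the arrow: two bonds break, H9-C9 and C4-N6, and one forms, H9-O7. C9-C4 rises to a double bond, and C9 keeps one hydrogen. The ring stays whole, and the side carbon with its two methoxy groups stays on C4. The nitro group leaves carrying the former H9 on O7.

What is open? How high is the saddle point above the reactant? How much does that figure move when the energy method changes on fixed structures? What does a continuum solvent do to it? And where does the step end up?

Convention for these notes: here the level is ωB97M-V/def2-TZVP//B3LYP-D3(BJ)/def2-SVP in the gas phase, energies are told in electronic energy and a barrier is measured from the reactant at its lowest located minimum, save where something else is named. The saddle point carries a barrier of 45.8 kcal/mol at ωB97M-V/def2-TZVP//B3LYP-D3(BJ)/def2-SVP in the gas phase, in electronic energy, above the reactant at its lowest located minimum.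

Now the geometries stay put and only the energy method changes. Level after level on the same structures (the saddle point and the minima on both sides, from B3LYP-D3(BJ)/def2-SVP), the barrier in electronic energy above the reactant at its lowest located minimum in the gas phase reads 42.1 kcal/mol at B3LYP-D3(BJ)/def2-SVP, 46.7 kcal/mol at M06-2X/6-311+G(d,p), 47.1 kcal/mol at M06-2X/def2-TZVP, 43.7 kcal/mol at PBE0-D3(BJ)/def2-TZVP and 45.8 kcal/mol at ωB97M-V/def2-TZVP.

Each of these can be set against the method that produced the geometries, one pair at a time. For the first pair, from B3LYP-D3(BJ)/def2-SVP to M06-2X/6-311+G(d,p)//B3LYP-D3(BJ)/def2-SVP the barrier, counted from the reactant at its lowest located minimum, rises by 4.6 kcal/mol; both barriers are in electronic energy in the gas phase. For the second pair, from B3LYP-D3(BJ)/def2-SVP to M06-2X/def2-TZVP//B3LYP-D3(BJ)/def2-SVP the barrier, counted from the reactant at its lowest located minimum, rises by 5.0 kcal/mol; both barriers are in electronic energy in the gas phase. For the third pair, from B3LYP-D3(BJ)/def2-SVP to PBE0-D3(BJ)/def2-TZVP//B3LYP-D3(BJ)/def2-SVP the barrier, counted from the reactant at its lowest located minimum, rises by 1.6 kcal/mol; both barriers are in electronic energy in the gas phase.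

Last come the continuum models: two solvents, two models each. With the first solvent, at B3LYP-D3(BJ)/def2-SVP, in electronic energy, a conductor-like polarizable continuum model of acetonitrile in place of the gas phase lowers the barrier, counted from the reactant at its lowest located minimum, by 1.1 kcal/mol. With its other model, at B3LYP-D3(BJ)/def2-SVP, in electronic energy, the SMD (solvation model based on density) continuum model of acetonitrile in place of the gas phase lowers the barrier, counted from the reactant at its lowest located minimum, by 1.2 kcal/mol. Turning to the second solvent, at B3LYP-D3(BJ)/def2-SVP, in electronic energy, a conductor-like polarizable continuum model of toluene in place of the gas phase moves the barrier, counted from the reactant at its lowest located minimum, by 0.6 kcal/mol: the two values count as about the same. With its other model, at B3LYP-D3(BJ)/def2-SVP, in electronic energy, the SMD (solvation model based on density) continuum model of toluene in place of the gas phase moves the barrier, counted from the reactant at its lowest located minimum, by 0.7 kcal/mol: the two values count as about the same.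

That leaves the other end of the path, with the ring alkene and nitrous acid as products. The step carries an 8.6 kcal/mol reaction energy at B3LYP-D3(BJ)/def2-SVP in the gas phase, in electronic energy, between the minima at the two ends of the path. The path ends on a 6.8 kcal/mol reaction energy at ωB97M-V/def2-TZVP//B3LYP-D3(BJ)/def2-SVP in the gas phase, in electronic energy, between the minima at the two ends of the path.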